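`CC(=O)O/[CH:5]=[CH:9]/[CH:2]=[CH2:1].C[C:7](c1ccccc1)=[S:4]>>CC(=O)O[C@H:5]1[CH:9]=[CH:2][CH2:1][C@:7](C)(c2ccccc2)[S:4]1`

`CO/[CH:5]=[CH:9]/[CH:2]=[CH2:1].C[C:7](c1ccccc1)=[S:4]>>CO[C@H:5]1[CH:9]=[CH:2][CH2:1][C@:7](C)(c2ccccc2)[S:4]1`

Read from left to right, both reactions drawn here are of one class: each is a hetero-Diels-Alder reaction of a diene with a thiocarbonyl compound.

What stays the same in the acetoxy member and the methoxy member is the thioketone, whose C7 carries a methyl group and a phenyl ring and is double-bonded to S4. The four-carbon chain of the diene is common to both as well: it runs C1, C2, C9, C5, with C1 as a methylene end and with double bonds drawn at C1-C2 and C9-C5. Two bonds form in each member. C1-C7 joins the methylene end of the diene to the thiocarbonyl carbon, and C5-S4 joins the opposite end of the diene to sulfur. No link between two atoms is lost outright in the drawing. C7-S4 drops to a single bond, C1-C2 drops to a single bond, C9-C5 drops to a single bond, and C2-C9 rises to a double bond.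

The one group that differs sits on C5. In the acetoxy member, C5 carries an oxygen bonded to an acetyl group; in the methoxy member, it carries an oxygen bonded to a methyl group. In each member this oxygen is attached directly to C5, an atom that gains a bond in the reaction.

The product of each member is a dihydrothiopyran, a six-membered ring running S4, C5, C9, C2, C1, C7 and back to S4. In that ring, C5 holds a hydrogen, the oxygen of the varied group, C9 and S4, while C7 holds the methyl group, the phenyl ring, C1 and S4. Each product is drawn as one stereoisomer, with C5 and C7 as its stereocentres.

Both kinds of energy rest on the geometries computed at B3LYP-D3(BJ)/def2-SVP, and the harmonic frequencies are computed there too; a gap is called only where it is larger than 1.0 kcal/mol; the numbers compared are barriers at B3LYP-D3(BJ)/def2-SVP in the gas phase; a barrier means, for both members, the height above the separated molecules; for the free energies every molecule counts as an ideal gas at 1 atm and 298.15 K; two freely moving molecules have become one body at the saddle point, which trades translation and rotation for vibration, and the free energy counts this trade where the electronic energy does not.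

In electronic energy, the acetoxy member has a barrier of 6.3 kcal/mol and the methoxy member one of 6.0 kcal/mol: 0.3 kcal/mol apart, and so too close to call.

The acetoxy member comes to a barrier of 21.9 kcal/mol in free energy, the methoxy member to one of 20.5 kcal/mol: the methoxy member has the lower barrier, by 1.4 kcal/mol.

Going from electronic energy to free energy, the barrier of the acetoxy member moves by +15.6 kcal/mol, that of the methoxy member by +14.5 kcal/mol; the gap between the two, counted as the methoxy member's barrier less the acetoxy member's, changes from -0.3 kcal/mol to -1.4 kcal/mol, by 1.1 kcal/mol.

For the 80 pairs counted in this class, which 107 reactions make up, a gap moves by 0.2 kcal/mol in the median where a barrier moves by 14.8 kcal/mol (sizes alone), and by 0.6 kcal/mol or less in eight pairs of ten; the order that is called in electronic energy, in 57 pairs, stands in free energy in 54, is turned round in none and is too close to call in 3; the class's count takes in this pair too.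

With a further pair of the class in view, the gap in free energy is usually found within 0.6 kcal/mol of the gap in electronic energy; a barrier by itself moves by 14.8 kcal/mol in the median, at least twice as far as a gap (0.2 kcal/mol); none of these numbers says how accurate the harmonic treatment is.

This pair's own move of the gap, 1.1 kcal/mol, lies beyond the 0.6 kcal/mol that covers eight cases of ten; the order of the two is too close to call in electronic energy and called in free energy, with the methoxy member the lower.

How often such an estimate holds was counted on some computed cases of the class; for further cases it may hold less often.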